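To find the bonds to be made and broken, read the drawn step: `c1c([C@@H]2[C@H](c3cc(Br)ccc3O2)C)c[c:6]c(c1OC)OC[CH:4]=[CH2:8]>>c1cc(cc2c1O[C@H](c1cc(c3[c:6]([CH2:8][CH:4]CO3)c1)OC)[C@H]2C)Br`. C8-C6 forms, nothing is drawn as breaking, and C8-C4 turns into a single bond. The reaction is a six-membered ring closure by an aryl radical on an allyl group.

What sits around these atoms? The reactant carries its unpaired electron on C6, a ring carbon drawn with no hydrogen. One neighbour of C6 is the ring carbon holding the oxygen of the allyl group, and a methoxy group sits on the next ring carbon along. From that oxygen the chain runs through a methylene group to C4, and C8 is the terminal methylene group. A fused ring system bearing bromine stands on the ring carbon two atoms from C6 on the other side. In the product the unpaired electron is drawn on C4.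

How far apart are C8 and C6 at the transition state, and how much of its double-bond length does C8-C4 keep? The reactant has C8-C4 measuring 1.32 Å at the reactant end. The transition state has C8-C6 of length 2.31 Å at the saddle, along with a C8-C4 length of 1.34 Å at the transition state. The product has C8-C6 at 1.51 Å at the product end, along with C8-C4 measuring 1.48 Å in the path's last minimum.

How high is the climb, and where does the step finish? Both geometries and energies rest on OrbMol v2, which is a neural network potential. For the energies, barriers count from the starting minimum, as gas-phase free energy (low modes after Grimme, 1 atm and 298 K). This step faces a 7.5 kcal/mol barrier. Its balance is a reaction energy that comes to -36.9 kcal/mol from the first minimum to the last. A single starting conformer stands behind the barrier. The potential mimics ωB97M-V with def2-TZVPD.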